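`C[C:9]#[N+:8][O-:2].c1cncc([CH:4]=[CH2:3])c1`

The two reactions share one alkene, `[CH2:3]=[CH:4]c1cccnc1`, and differ at one place: the group on C9. In `C[C:9]#[N+:8][O-:2]` that carbon bears a methyl group, and in `[O-:2][N+:8]#[C:9]c1ccc(Cl)cc1` it bears a 4-chlorophenyl ring. The varied group therefore stands directly on a reacting atom. C9-C4 forms and O2-C3 forms. The pyridine ring stands on C4 in both members. The drawn products carry a five-membered ring.

From the structures the forecaster reasoned that the vinylpyridine would be the electron-poor partner and that the nitrile oxide would act through its highest occupied orbital. The forecaster expected the chloroaryl group to lower that orbital, probably mistakenly, since a conjugated aryl ring normally raises it relative to methyl, and on that premise it expected a weaker interaction and a raised barrier. The forecaster also reasoned that conjugation would stabilize the reactant dipole and that part of this gain would be lost as C9 pyramidalized toward the transition state, but it mistook the shape: this linear carbon bends to become trigonal planar and does not pyramidalize. On the forecaster's picture, that loss should again raise the barrier. The methyl group was thought to raise the occupied orbital and to have no conjugation to forfeit. The forecaster concluded that the methyl member would have the lower barrier, and it expected a moderate gap between the two.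

The level is ωB97M-V/def2-TZVP//B3LYP-D3(BJ)/def2-SVP in the gas phase and the energies are given in electronic energy, unless something else is named; a barrier is counted from the separated molecules. The blind forecast that the methyl member would have the lower barrier does not hold: the barrier in electronic energy above the separated molecules at ωB97M-V/def2-TZVP//B3LYP-D3(BJ)/def2-SVP in the gas phase for the 4-chlorophenyl member, 11.4 kcal/mol, is lower than that for the methyl member, 12.6 kcal/mol. As for the margin, the blind forecast of 2.0 kcal/mol for the gap by which the methyl member would lie below the other, both barriers taken in electronic energy above the separated molecules at ωB97M-V/def2-TZVP//B3LYP-D3(BJ)/def2-SVP in the gas phase, came out 3.2 kcal/mol too large. In the calculation, the barrier in electronic energy above the separated molecules at ωB97M-V/def2-TZVP//B3LYP-D3(BJ)/def2-SVP in the gas phase of the 4-chlorophenyl member lies 1.2 kcal/mol below that of the methyl member.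

The transition states come next, and with them the progress of each bond. Bond orders are Wiberg bond orders in the IAO basis, at B3LYP-D3(BJ)/def2-SVP. The varied group stands on C9. The bond to ask about now is C9-C4, with O2-C3 as its partner. C9-C4 and O2-C3 are about equally far along at the transition state of the methyl member, and at the transition state of the 4-chlorophenyl member, O2-C3 and C9-C4 are about equally far along. On the position along the path, the transition state is early in both members. Across the pair, the two members are about the same in the mean share of their change in bond order that the two forming bonds have made, the share of its change in bond order that C9-C4 has made, the share of its change in bond order that O2-C3 has made and the synchronicity, all at the transition state.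

The step ends in the ring-closed products, and the reaction energy in electronic energy between the separate, relaxed molecules of the two sides at ωB97M-V/def2-TZVP//B3LYP-D3(BJ)/def2-SVP in the gas phase for the 4-chlorophenyl member, -48.8 kcal/mol, is lower than that for the methyl member, -47.1 kcal/mol. One further pair of barriers remains to be set side by side. The methyl member has a 9.0 kcal/mol barrier in electronic energy above the separated molecules at B3LYP-D3(BJ)/def2-SVP in the gas phase for the methyl member. The 4-chlorophenyl member has an 8.0 kcal/mol barrier in electronic energy above the separated molecules at B3LYP-D3(BJ)/def2-SVP in the gas phase for the 4-chlorophenyl member.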